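I start with what is drawn. The open chain is `C/[CH:1]=[C:9](/C)[C:2](N)=[CH2:7]`. C1 is one end of the four-carbon chain and carries a methyl group and a hydrogen. C9 sits next to it and carries a methyl group. C2 follows and carries the amino group. C7 is the other end, a plain methylene. The product is `C[C@@H:1]1[CH2:7][C:2](N)=[C:9]1C`.

Now the bonds. C1-C7 forms, and that closes a ring of four atoms: C1, C9, C2 and C7. C9-C1 drops to a single bond. C2-C7 drops to a single bond. C2-C9 rises to a double bond. Nothing breaks. C1 becomes a stereocentre in the ring.

What would one expect from the drawing alone? The forecaster reasoned that a four-membered ring should lie above the open chain in energy, and that the chain would give up its conjugation on closing. From such a climb it expected a transition state close to the product in geometry, with the two chain ends already near bonding distance. The forecaster thought that the amino group on C2 would stabilise the open chain over the twisted saddle, and that this might push the barrier up a little. The methyl groups were expected to change the height only slightly. The forecaster also reasoned that bond formation and the shift of the double bonds should go through one pericyclic saddle, so the path would show no resting place on the way.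

I need conventions before I walk the path. For energies, what follows is electronic energy at B3LYP-D3(BJ)/def2-SVP in the gas phase wherever nothing else is named, with each barrier counted from the minimum at the reactant end of the path. For the bonds, charges are IAO charges and bond orders are Wiberg bond orders in the IAO basis.

I go to the reactant end and look at the gap between the two chain ends. The calculation gives a point there: at 2% of the stretch of the path in which the bonds change the electronic energy at B3LYP-D3(BJ)/def2-SVP in the gas phase is 11.2 kcal/mol above the minimum at the reactant end of the path, with C1-C7 at 2.81 Å (bond order 0.09).

Next question: where is the top, and how high is it? By the calculation, the transition state comes at 63% of the stretch of the path in which the bonds change. The calculation puts there a barrier of 43.3 kcal/mol in electronic energy above the minimum at the reactant end of the path at B3LYP-D3(BJ)/def2-SVP in the gas phase. On the same geometries the second method gives a barrier of 45.2 kcal/mol in electronic energy above the minimum at the reactant end of the path at ωB97M-V/def2-TZVP//B3LYP-D3(BJ)/def2-SVP in the gas phase.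

I commit to that and move on to the product end. What to look at now is the same pair of atoms, C1 and C7, and what the energy is once the ring has closed. The calculation finds that at 100% of the stretch of the path in which the bonds change the electronic energy at B3LYP-D3(BJ)/def2-SVP in the gas phase is 19.8 kcal/mol above the minimum at the reactant end of the path, with C1-C7 at 1.75 Å (bond order 0.92).

Now I settle the guesses, one at a time. On the height: the blind forecast of 43.0 kcal/mol for the barrier in electronic energy above the minimum at the reactant end of the path at B3LYP-D3(BJ)/def2-SVP in the gas phase came out 0.3 kcal/mol too low, which counts as a hit. On the place of the saddle: the blind forecast that the transition state would be late does not hold: judged by how far the bond changes have come, the transition state is central. On the course of the path: the forecast that the path would run in one stage holds: along the path the bonds change in one stage.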